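Bonds to keep straight in `CC(=O)[C:3]1([N+:9](=[O:6])[O-:8])CC[CH2:7]1>>CC(=O)[C:3]1=[CH:7]CC1.[N:9](=[O:6])[OH:8]`: H7-O8 forms, H7-C7 breaks, C3-N9 breaks. C3 and C7 are neighbours in a four-membered ring, and C3 carries both the acetyl group and the nitro group. H7 is on C7, and O8 belongs to the nitro group on C3. So the hydrogen crosses from the ring carbon C7 to an oxygen of that nitro group, the nitrogen N9 parts from C3, and C7-C3 rises to a double bond. The four-membered ring survives, now as a cyclobutene carrying the acetyl group, and beside it stands a small molecule made of N9, O6, O8 and H7. The step drawn here, read from left to right, is a five-centre loss of nitrous acid from a nitroalkane.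

The saddle point and the minima on both sides were optimised at B3LYP-D3(BJ)/def2-SVP in the gas phase. Every other level in these notes is a single point on those geometries. The saddle point has the s-cis shape: the oxygen of the non-reacting carbonyl group on C3 stands on the same side of its bond to C3 as the forming double bond C7-C3.

Open questions for later me. What does each other level do to the barrier of this step? How high is the barrier at each level? And what is the reaction energy at each one?

Unless the sentence names something else, read every energy as electronic energy at B3LYP-D3(BJ)/def2-SVP in the gas phase and every barrier as measured from the reactant at its lowest located minimum.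

Another basis set comes up in the list of levels: going from B3LYP-D3(BJ)/def2-SVP to B3LYP-D3(BJ)/def2-TZVP//B3LYP-D3(BJ)/def2-SVP, in electronic energy in the gas phase, lowers the barrier, counted from the reactant at its lowest located minimum, by 1.3 kcal/mol. Then another functional on the same basis set: going from B3LYP-D3(BJ)/def2-SVP to PBE0-D3(BJ)/def2-SVP//B3LYP-D3(BJ)/def2-SVP, in electronic energy in the gas phase, raises the barrier, counted from the reactant at its lowest located minimum, by 3.0 kcal/mol. Then a level with another functional and another basis set: going from B3LYP-D3(BJ)/def2-SVP to M06-2X/6-31G(d)//B3LYP-D3(BJ)/def2-SVP, in electronic energy in the gas phase, raises the barrier, counted from the reactant at its lowest located minimum, by 8.8 kcal/mol.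

Now the heights themselves, in the same order, with the geometry's own level in front. The step starts with a barrier of 46.9 kcal/mol above the reactant at its lowest located minimum, in electronic energy at B3LYP-D3(BJ)/def2-SVP in the gas phase. Next comes a barrier of 45.6 kcal/mol above the reactant at its lowest located minimum, in electronic energy at B3LYP-D3(BJ)/def2-TZVP//B3LYP-D3(BJ)/def2-SVP in the gas phase. After that stands a barrier of 49.9 kcal/mol above the reactant at its lowest located minimum, in electronic energy at PBE0-D3(BJ)/def2-SVP//B3LYP-D3(BJ)/def2-SVP in the gas phase. The series closes with a barrier of 55.7 kcal/mol above the reactant at its lowest located minimum, in electronic energy at M06-2X/6-31G(d)//B3LYP-D3(BJ)/def2-SVP in the gas phase.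

Now the two ends of the step, with the cyclobutene and the small molecule apart from each other. Again the geometry's own level goes in front, with a reaction energy of 28.1 kcal/mol between the separate, relaxed molecules of the two sides, in electronic energy at B3LYP-D3(BJ)/def2-SVP in the gas phase. Next comes a reaction energy of 21.4 kcal/mol between the separate, relaxed molecules of the two sides, in electronic energy at B3LYP-D3(BJ)/def2-TZVP//B3LYP-D3(BJ)/def2-SVP in the gas phase. After that stands a reaction energy of 32.8 kcal/mol between the separate, relaxed molecules of the two sides, in electronic energy at PBE0-D3(BJ)/def2-SVP//B3LYP-D3(BJ)/def2-SVP in the gas phase. The series closes with a reaction energy of 28.5 kcal/mol between the separate, relaxed molecules of the two sides, in electronic energy at M06-2X/6-31G(d)//B3LYP-D3(BJ)/def2-SVP in the gas phase.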